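`O=[C:7]1[CH2:5][CH:8]=[C:9](c2ccc(F)cc2)[CH2:2][O:3]1`

A para-fluorophenyl group stands on C9 and a carbonyl oxygen on C7 in this step: `O=[C:7]1[CH2:5][CH:8]=[C:9](c2ccc(F)cc2)[CH2:2][O:3]1>>O=[C:7]=[O:3].Fc1ccc([C:9]([CH:8]=[CH2:5])=[CH2:2])cc1`. As drawn, from left to right, this step is a retro-hetero-Diels-Alder loss of carbon dioxide from a 3,6-dihydro-2-pyranone to a diene. The reactant is a six-membered cyclic ester. Its ring oxygen O3 is bonded to the carbonyl carbon C7 and to the methylene carbon C2. C7 is bonded in turn to a second methylene carbon, C5, and C5 to C8. C8 carries one hydrogen and is double-bonded to C9, which is bonded to C2 and carries the aryl group. The para-fluorophenyl group is the one substituent on the carbons C5, C8, C9 and C2; the others carry hydrogen alone beyond their chain bonds. Two molecules stand on the product side. One is carbon dioxide, made up of C7, O3 and the carbonyl oxygen. The other is an aryl-substituted diene, a chain of four carbons running C5, C8, C9, C2, with methylene ends at C5 and C2 and the aryl group on the inner carbon C9. C5-C7 breaks, and C2-O3 breaks. C5-C8 rises to a double bond. C9-C2 rises to a double bond. O3-C7 rises to a double bond. C8-C9 drops to a single bond. Reaction energies are differences between the separate, relaxed molecules of the two sides; electronic energies in the gas phase are used throughout; both levels are run on one set of geometries, from B3LYP-D3(BJ)/def2-SVP. From B3LYP-D3(BJ)/def2-SVP to B3LYP-D3(BJ)/def2-TZVP this step's reaction energy goes from 3.2 kcal/mol to -3.4 kcal/mol, a shift of -6.6 kcal/mol; so the reaction energy changes sign with the level. Over 492 counted steps of this class, the median shift is -6.4 kcal/mol and eight of ten fall between -7.1 kcal/mol and -5.9 kcal/mol; among those counted, this step lies inside that span. For a further step of this class, the class's rule gives that step's reaction energy at B3LYP-D3(BJ)/def2-TZVP as the one at B3LYP-D3(BJ)/def2-SVP less 6.4 kcal/mol; 0.7 kcal/mol is the margin, that span's farthest reach from its median; the margin is on the shift between the two levels alone, not on how accurate either level is. Worked on this step, 3.2 kcal/mol less 6.4 kcal/mol makes -3.2 kcal/mol; the calculation at B3LYP-D3(BJ)/def2-TZVP has -3.4 kcal/mol, a gap of 0.2 kcal/mol, inside the margin.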